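`[F:4][C:6][F:9].CC(C)(c1ccccc1F)[C:5]#[CH:1]`

C6 has two fluorines, F4 and F9, as its only neighbours and carries no hydrogen. C1 and C5 are joined by a triple bond. C1 carries a hydrogen, and C5 is bonded to a carbon that bears two methyl groups and a benzene ring. That ring has a fluorine on the carbon next to the point of attachment. No atom in either molecule carries a formal charge. The reaction as drawn is `[F:4][C:6][F:9].CC(C)(c1ccccc1F)[C:5]#[CH:1]>>CC(C)(c1ccccc1F)[C:5]1=[CH:1][C@@:6]1([F:4])[F:9]`.

The step drawn here, read from left to right, is an addition of a singlet carbene to an alkyne (a cyclopropene forms).

Which molecule brings which atoms? The molecule `[F:4][C:6][F:9]` brings C6 with F4 and F9, and the molecule `[CH:1]#[C:5]C(C)(C)c1ccccc1F` brings C1 and C5 at its terminal end.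

Which bonds are new? Two bonds form, C6-C1 and C6-C5, and both of them end on the same carbon, C6.

What becomes of the link between the two alkyne carbons? C1-C5 is a triple bond in the alkyne and a double bond in the product `CC(C)(C1=CC1(F)F)c1ccccc1F`.

What does the product hold that the two starting molecules lack? It holds a three-membered ring, and this stands beside the benzene ring.

How many neighbours does each reacting carbon have in the product? C6 has four: F4, F9, C1 and C5. C1 has three: C5, C6 and its hydrogen. C5 has three: C1, C6 and the carbon with the two methyl groups.

As its zero a barrier has the separated molecules; a solvent model enters by single points alone, on the geometries optimised in the gas phase; the level is B3LYP-D3(BJ)/def2-SVP throughout, and the kind of energy is electronic. This step's barrier is 5.1 kcal/mol in the gas phase and 5.3 kcal/mol in a conductor-like polarizable continuum model of toluene: a change of +0.2 kcal/mol. With 101 steps of this class counted, the barrier shifts by a median of +0.7 kcal/mol, in eight of ten steps by +0.5 kcal/mol to +1.0 kcal/mol; this step, itself counted, lies below that span. Where a further step of this class comes in, its barrier in the gas phase plus 0.7 kcal/mol stands for the one in the conductor-like model of toluene, in most cases within 0.3 kcal/mol (so far does the span reach from its median); the margin is on the shift alone, not on how true the continuum model is. On the present step 5.1 kcal/mol plus 0.7 kcal/mol comes out at 5.8 kcal/mol; the barrier computed in the conductor-like model of toluene is 5.3 kcal/mol, so that 0.5 kcal/mol lies between the two, outside the margin; the barrier in the gas phase, left as it is, lies 0.2 kcal/mol from the value computed in the conductor-like model of toluene: nearer than the rule's estimate.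

How often such an estimate holds was counted on some computed cases of the class; for further cases it may hold less often.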